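The bonds to be made and broken can be read from the labels of the step as drawn, `C1CC1[C@@H:4]1O[CH2:8][CH:3]=[CH:5]1>>C1CC1[c:4]1o[cH:8][cH:3][cH:5]1.[H][H]`. As drawn, from left to right, this step is a loss of dihydrogen from a five-membered ring (a 1,4-elimination across the ring).

H4-H8 is the one bond that forms, and it joins two hydrogens that start on different carbons. H4-C4 breaks and C8-H8 breaks, which makes two bonds lost for one made. The reactant, `[CH:3]1=[CH:5][C@H:4](C2CC2)O[CH2:8]1`, is a dihydrofuran: a five-membered ring of four carbons and one oxygen, with the atoms in the order C4, oxygen, C8, C3, C5 and back to C4. Its one double bond joins C3 and C5. The products are `c1coc(C2CC2)c1`, a furan that carries a cyclopropyl group, and dihydrogen, `[H][H]`.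

Three further bonds of the ring change. C4-C5 rises to a double bond. C3-C8 rises to a double bond. C5-C3 drops to a single bond. The ring of the product thus has two double bonds, with a single bond between C5 and C3.

C4 and C8 are the two carbons that give up hydrogen, and both are bonded to the ring oxygen. They differ in what they bear. C4 carries H4, the cyclopropyl group, the ring oxygen and C5: four different neighbours, and the reactant is drawn as a single enantiomer with its stereocentre here. C8 carries H8, a second hydrogen, the ring oxygen and C3, and it has no carbon substituent outside the ring. That second hydrogen stays on C8 in the product. C3 and C5, the carbons of the double bond, each bear one hydrogen on both sides of the arrow and no other group. C5 stands next to C4 and C3 next to C8, so each carbon that gives up hydrogen has a carbon of the double bond beside it. The cyclopropyl group is attached at C4 in reactant and product, its three-membered ring drawn intact, and the oxygen stays bonded to C8 and C4. With its hydrogen gone, C4 is a stereocentre no longer, and the furan has none.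

At B3LYP-D3(BJ)/def2-SVP in the gas phase: electronic energies, counted from the minimum at the reactant end of the path; a bond's progress is the share made of its change in Wiberg bond order between the path's two ends. This step's barrier is 49.1 kcal/mol and its reaction energy +9.4 kcal/mol. The saddle point has H4-H8 at 1.06 Å (bond order 0.41), H4-C4 at 1.52 Å (bond order 0.45) and C8-H8 at 1.48 Å (bond order 0.48). On the mean the three forming and breaking bonds have come 47% of their way at the saddle point; the 128 steps of its class computed alike show a median of 47%, eight of ten between 45% and 55%: this step lies inside that span. These steps split at their median reaction energy, +10.1 kcal/mol: the less uphill half has its saddle points at a median of 45%, the other half at 48%: in this class the bonds have come less far at the saddle points of the less uphill steps; this step is of the less uphill half. Its class beside two others computed alike, in the order of their median reaction energies; each gives that median and the median of how far the bonds have come at the saddle points: a 1,3-dipolar cycloaddition of a nitrone to an alkyne, 223 steps: -43.3 kcal/mol, 31%; a [2+2] cycloaddition of two ketenes to a 4-alkylidene beta-lactone (the diketene type), 251 steps: -30.8 kcal/mol, 33%; this step's class, 128 steps: +10.1 kcal/mol, 47%.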